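Look at the reaction as drawn, `COC(=O)c1ccc([C@@H:1]2[CH:8]=[CH:4][CH2:3][O:2][S@@:9]2=O)cc1>>COC(=O)c1ccc(/[CH:1]=[CH:8]\[CH:4]=[CH2:3])cc1.O=[S:9]=[O:2]`, and start with what sits on the reacting atoms.

As drawn, from left to right, this step is a retro-hetero-Diels-Alder loss of sulfur dioxide from a sultine to a diene.

What do you have on the left? The reactant is `COC(=O)c1ccc([C@@H:1]2[CH:8]=[CH:4][CH2:3][O:2][S@@:9]2=O)cc1`, a six-membered ring of four carbons, one oxygen and one sulfur. Walk round it with me. C1 carries one hydrogen and a benzene ring, and it is bonded to S9 and to C8. The benzene ring bears a methyl ester group at the carbon para to C1. C8 and C4 each carry one hydrogen, and they share the ring's carbon-carbon double bond. C3 is a methylene group between C4 and O2. O2 links C3 to S9, and S9 bears a second oxygen outside the ring, drawn doubly bonded. C1 and S9 are both stereocentres, each drawn with a defined configuration.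

Which bonds have to change? Two bonds break, C1-S9 and C3-O2. Both belong to the ring, and cutting them parts the reactant into two molecules. What happens to the bonds that remain? C1-C8 rises to a double bond, C4-C3 rises to a double bond, and C8-C4 drops to a single bond. O2-S9 rises to a double bond as well.

What is new on the right? The carbon chain is now the open diene `[CH2:3]=[CH:4]/[CH:8]=[CH:1]\c1ccc(C(=O)OC)cc1`, with the benzene ring on C1 and a methylene end at C3. The drawing puts the benzene ring and C4 cis across C1-C8. The sulfur leaves with both its oxygens as `O=S=O`.

Barriers from the reactant at its lowest located minimum, in electronic energy, in the gas phase, on geometries optimised at B3LYP-D3(BJ)/def2-SVP. The transition state computed for this step is the exo one.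

+9.3 kcal/mol: by so much this step's barrier moves from B3LYP-D3(BJ)/def2-SVP, 22.4 kcal/mol, to ωB97M-V/def2-TZVP, 31.7 kcal/mol.

Its class, 78 steps computed alike, has a median of +5.6 kcal/mol for that change, with eight of ten from +3.5 kcal/mol to +8.1 kcal/mol: this step lies over the upper end of that span.

The barrier at B3LYP-D3(BJ)/def2-SVP with the class's median added came within 2.5 kcal/mol of the barrier at ωB97M-V/def2-TZVP in eight of ten or more of these steps: allow for as much on a next step of the class.

For this step the sum is 28.0 kcal/mol and the barrier at ωB97M-V/def2-TZVP 31.7 kcal/mol: 3.7 kcal/mol apart, outside the allowance.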